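In the reactant `CC(=O)[N:9]([NH2:3])[CH:4](C)[C:5](=O)O` the central nitrogen N9 bears three groups: an acetyl group, the terminal amino nitrogen N3 with its hydrogen H3, and the carbon C4. C4 in turn bears a methyl group and the carboxyl carbon C5 of a carboxylic acid group. The drawn products are `[H]/[N:3]=[N+:9](/C(C)=O)[CH-:4]C`, in which N3 and N9 share a double bond, N9 bears a formal positive charge and C4 a formal negative charge, and formic acid, `O=[CH:5]O`. Reading the two sides against each other, the bond C5-H3 forms, the bond C4-C5 breaks and the bond N3-H3 breaks. The hydrogen H3 thus passes from the amino nitrogen to the carboxyl carbon while that carbon leaves C4. At the transition state the reacting atoms form a ring of five atoms.

From the structures alone the forecaster expected a costly step. The forecaster reasoned that the carboxyl carbon would be a poor place to deliver a hydrogen and that the carbon-carbon bond to be cut should be a strong one. It reasoned further that the charged product would find little stabilisation beyond the acetyl group and that the small ring with a moving hydrogen should add to the cost. With no solvent to help the charges apart, the barrier was expected to lie above that of common retro-ene reactions. On the sequence, the forecaster argued that the carboxyl carbon could accept the hydrogen only once C4-C5 had lengthened, so that the cleavage of C4-C5 should come before the release of H3 from N3. The forecaster concluded that the transition state should therefore be late. The forecaster thought that the two charged fragments could not exist apart, so a single stage without a hidden intermediate was expected.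

Two conventions are needed to follow the path: the bond orders are of Wiberg's kind, in the IAO basis, and the level is B3LYP-D3(BJ)/def2-SVP in the gas phase and the energies are given in electronic energy, unless something else is named; a barrier is counted from the minimum at the reactant end of the path. The place to look at the start is the five-atom ring, with H3 still on N3 and C5 still on C4: at 1% of the stretch of the path in which the bonds change the electronic energy at B3LYP-D3(BJ)/def2-SVP in the gas phase is 20.1 kcal/mol above the minimum at the reactant end of the path, with C5-H3 at 2.13 Å (bond order 0.02), C4-C5 at 1.77 Å (0.82), N3-H3 at 1.03 Å (0.89). What to look at next is the position of H3 between its two partners and the distance from C4 to C5 at the other end of the stretch, where at 100% of that stretch the energy is 53.4 kcal/mol, with C5-H3 at 1.11 Å (bond order 0.84), C4-C5 at 2.53 Å (0.07), N3-H3 at 1.94 Å (0.06).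

Between these two points stands the saddle point. The climb to it is a barrier in electronic energy above the minimum at the reactant end of the path at B3LYP-D3(BJ)/def2-SVP in the gas phase that comes to 68.5 kcal/mol, and a single-point energy on the same geometry yields a barrier in electronic energy above the minimum at the reactant end of the path at ωB97M-V/def2-TZVP//B3LYP-D3(BJ)/def2-SVP in the gas phase that comes to 74.0 kcal/mol. As to the height, the blind forecast of 57.0 kcal/mol for the barrier in electronic energy above the minimum at the reactant end of the path at B3LYP-D3(BJ)/def2-SVP in the gas phase came out 11.5 kcal/mol too low. The two bonds to the moving hydrogen can be set side by side: along the path C5-H3 and N3-H3 change together. For the carbon-carbon cleavage against the loss of the hydrogen from nitrogen, the blind forecast that C4-C5 would change before N3-H3 along the path stays open: the calculation does not settle it. The forecast that the transition state would be late holds: judged by how far the bond changes have come, the transition state is late. Concerning the form of the path, the forecast that the path would run in one stage holds: the path has a single stage.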